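`Cl[C:6]#[N+:4][N-:9]c1ccccc1.C1COC([C:3]#[N:2])O1`

Start with what stays the same in both reactions. You have the same partner, `Cl[C:6]#[N+:4][N-:9]c1ccccc1`, with a chlorine on C6 and a phenyl ring on N9, and in each reaction it meets a cyano group, C3 triple-bonded to N2. Here is the first reaction as drawn: `Cl[C:6]#[N+:4][N-:9]c1ccccc1.C1COC([C:3]#[N:2])O1>>Cl[c:6]1[n:4][n:9](-c2ccccc2)[c:3](C2OCCO2)[n:2]1`. What happens to these atoms? Two bonds form, C6-N2 and N9-C3. The atoms C6, N4, N9, C3 and N2 close into a ring of five atoms, and the chlorine and the phenyl ring stay where they were.

And what changes? One group, the one on C3. In the first reaction the cyano group is attached to a 1,3-dioxolan-2-yl group, `[N:2]#[C:3]C1OCCO1`; in the second, to a 3-chlorophenyl group, `[N:2]#[C:3]c1cccc(Cl)c1`. Notice where that puts the change: directly on C3, an atom that gains a bond in this reaction. Two questions are open for you. What does the swap do to the barrier? And what does it do at the transition state, around C3 and beyond it?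

First, the convention for the energies: unless something else is named, barriers are counted from the separated molecules and given in electronic energy, in the gas phase, at ωB97M-V/def2-TZVP//B3LYP-D3(BJ)/def2-SVP. In the calculation, from the 1,3-dioxolan-2-yl member to the 3-chlorophenyl member the barrier in electronic energy above the separated molecules at ωB97M-V/def2-TZVP//B3LYP-D3(BJ)/def2-SVP in the gas phase goes up by 1.1 kcal/mol, from 4.6 kcal/mol to 5.7 kcal/mol.

To look inside each transition state, you need one more convention: the bond orders are of Wiberg's kind, in the IAO basis and the charges are IAO charges, at B3LYP-D3(BJ)/def2-SVP. Where on the path do the two saddle points sit? The transition state is early in both members. The group stands on C3. The bond to ask about next is N9-C3, and beside it C6-N2, on the other side of the ring. How do the two compare in the 1,3-dioxolan-2-yl member? At the transition state of the 1,3-dioxolan-2-yl member, C6-N2 and N9-C3 are about equally far along.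

Now set the members side by side. The two members are about the same in the mean share of their change in bond order that the two forming bonds have made and the charge on N2, all at the transition state. What differs, then? Take how evenly the two bonds change: the synchronicity at the transition state of the 3-chlorophenyl member, 0.74, is smaller than that at the transition state of the 1,3-dioxolan-2-yl member, 0.91. Turn to C3, the atom that carries the group: the charge on C3 at the transition state of the 1,3-dioxolan-2-yl member, 0.10 e, is more negative than that at the transition state of the 3-chlorophenyl member, 0.15 e. What about the two atoms at the ends of the chain, C6 and N9? The 1,3-dioxolan-2-yl member shows a charge of 0.01 e on C6 at the transition state of the 1,3-dioxolan-2-yl member and a charge of -0.20 e on N9. The 3-chlorophenyl member shows a charge of 0.03 e on C6 at the transition state of the 3-chlorophenyl member and a charge of -0.22 e on N9.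

Where does each step end? The reaction energy in electronic energy between the separate, relaxed molecules of the two sides at ωB97M-V/def2-TZVP//B3LYP-D3(BJ)/def2-SVP in the gas phase for the 3-chlorophenyl member, -88.8 kcal/mol, is higher than that for the 1,3-dioxolan-2-yl member, -91.9 kcal/mol. The calculation also offers you a second pair of barriers: the barrier in electronic energy above the separated molecules at B3LYP-D3(BJ)/def2-SVP in the gas phase for the 1,3-dioxolan-2-yl member, 0.4 kcal/mol, and that for the 3-chlorophenyl member, 0.7 kcal/mol, are about the same.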